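Note to self, reading `C[CH:4]=[N+:6]=[N-:2].C[C:8](C(=O)C(F)(F)F)=[CH2:3]>>C[C@@H:4]1[N:6]=[N:2][CH2:3][C@:8]1(C)C(=O)C(F)(F)F` as drawn. In the diazo compound, C4 carries a methyl group and one hydrogen and is double-bonded to N6, the central nitrogen with the formal plus charge; N2 is the terminal nitrogen, with the formal minus charge and no substituent. In the alkene, C3 is a plain methylene end with two hydrogens. C8 holds a methyl group and a ketone carbonyl, and the far side of that carbonyl carries a trifluoromethyl group. Now the changes. The diazo carbon attacks the substituted alkene carbon, and C4-C8 forms. The terminal nitrogen closes onto the methylene end, and N2-C3 forms. C4-N6 drops to a single bond, and C8-C3 drops to a single bond. The product has a new five-membered ring made of C4, N6, N2, C3 and C8, with a double bond between the two nitrogens. In that ring C4 keeps one hydrogen, C3 is a methylene bound to N2, and C8 bears no hydrogen.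

30 reactions that we have computed ourselves make up a card (a summary in numbers, counted over reactions of one class) of this reaction's class: each is, as drawn, a 1,3-dipolar cycloaddition of a diazo compound to an alkene; all of them pair a diazo compound with 1,1-dicyanoethene, N-allylmaleimide, or a monosubstituted or 1,1-disubstituted alkene; for each the path counted is the one that bonds the substituted carbon of the alkene to the carbon end of the dipole. The level is ωB97M-V/def2-TZVP//B3LYP-D3(BJ)/def2-SVP in the gas phase, the energies are electronic, and a barrier counts from the separated molecules. The card's barriers have a median of 14.1 kcal/mol; eight of ten lie between 9.1 kcal/mol and 20.5 kcal/mol. As an estimate for a member left out, the median of the others has a mean absolute error of 3.9 kcal/mol; for 30% of the members it lies within two kcal/mol. The estimate for this reaction is 14.2 kcal/mol: the median of the members beside it. The barrier that the calculation finds for this reaction is 9.1 kcal/mol. That lies at the lower edge of the span of the card's middle eight tenths, within 0.1 kcal/mol of that end. At 5.1 kcal/mol too high, the estimate's miss is larger than the card's mean error of 3.9 kcal/mol. At the saddle point, C4-C8 measures 2.26 Å to 2.42 Å in eight of ten of the card's reactions, 2.32 Å by the card's estimate and 2.34 Å in the calculation; N2-C3 measures 1.92 Å to 2.17 Å in eight of ten of the card's reactions, 2.10 Å by the card's estimate and 2.04 Å in the calculation.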